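Let us begin with what stands on the board: `COC[C:6](=[O:7])/[CH:4]=[C:9](/C)[O:8][CH:1]=O>>COC/[C:6]([O:7][CH:1]=O)=[CH:4]/[C:9](C)=[O:8]`. On the left, C6 is a carbonyl carbon: it holds O7 by a double bond and carries a methoxymethyl group on its other side. Next to it sits C4, which bears one hydrogen and is doubly bonded to C9. C9 carries a methyl group and O8, and O8 carries C1, a formyl carbon with its own hydrogen and its own doubly bonded oxygen. So O7 and O8 stand at the two ends of a chain that runs through C6, C4 and C9, and on the left the formyl group hangs on the O8 end. On the right it hangs on the O7 end, and C9 is a ketone carbon with its methyl group.

As drawn, from left to right, this step is a 1,5-shift of an acyl group between the two oxygens of an enol ester of a 1,3-dicarbonyl compound.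

Now the bookkeeping, straight from the drawing. O7-C1 forms and O8-C1 breaks. C6-C4 rises to a double bond, and so does C9-O8. O7-C6 drops to a single bond, and so does C4-C9. The methoxymethyl group and the methyl group stay where they are.

The saddle point between these two structures and the minima on both sides were optimised at B3LYP-D3(BJ)/def2-SVP, and every other level on our board is a single point on those geometries. Two questions stand open. How high is the barrier at each level, and what reaction energy comes with it? How large is the shift at each level against the level of the geometries?

For the energies, what follows is electronic energy at B3LYP-D3(BJ)/def2-SVP in the gas phase wherever nothing else is named, with each barrier counted from the reactant at its lowest located minimum. For the climb out of the reactant, the calculation gives a barrier in electronic energy above the reactant at its lowest located minimum at B3LYP-D3(BJ)/def2-SVP in the gas phase that comes to 11.6 kcal/mol. Between the two sides stands a 0.8 kcal/mol reaction energy in electronic energy between the separate, relaxed molecules of the two sides at B3LYP-D3(BJ)/def2-SVP in the gas phase.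

We keep those geometries and start a new line. How high is the saddle point here? This single point yields a barrier in electronic energy above the reactant at its lowest located minimum at M06-2X/6-31G(d)//B3LYP-D3(BJ)/def2-SVP in the gas phase that comes to 15.1 kcal/mol. For the two sides it yields a 1.0 kcal/mol reaction energy in electronic energy between the separate, relaxed molecules of the two sides at M06-2X/6-31G(d)//B3LYP-D3(BJ)/def2-SVP in the gas phase. And the shift? In electronic energy in the gas phase, the change from B3LYP-D3(BJ)/def2-SVP to M06-2X/6-31G(d)//B3LYP-D3(BJ)/def2-SVP raises the barrier, counted from the reactant at its lowest located minimum, by 3.5 kcal/mol.

The next two lines share one functional on two basis sets, and we take them one basis set after another. What does the first of these single points make of the barrier? On the board goes a barrier in electronic energy above the reactant at its lowest located minimum at ωB97X-D/def2-SVP//B3LYP-D3(BJ)/def2-SVP in the gas phase that comes to 13.5 kcal/mol. Beneath it we write a 0.8 kcal/mol reaction energy in electronic energy between the separate, relaxed molecules of the two sides at ωB97X-D/def2-SVP//B3LYP-D3(BJ)/def2-SVP in the gas phase. Now the shift for this line. In electronic energy in the gas phase, the change from B3LYP-D3(BJ)/def2-SVP to ωB97X-D/def2-SVP//B3LYP-D3(BJ)/def2-SVP raises the barrier, counted from the reactant at its lowest located minimum, by 1.9 kcal/mol.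

That leaves the second basis set, on the same geometries once more. Here the calculation arrives at a barrier in electronic energy above the reactant at its lowest located minimum at ωB97X-D/def2-TZVP//B3LYP-D3(BJ)/def2-SVP in the gas phase that comes to 13.0 kcal/mol. The two sides come with a 0.6 kcal/mol reaction energy in electronic energy between the separate, relaxed molecules of the two sides at ωB97X-D/def2-TZVP//B3LYP-D3(BJ)/def2-SVP in the gas phase. One entry remains on the board. In electronic energy in the gas phase, the change from B3LYP-D3(BJ)/def2-SVP to ωB97X-D/def2-TZVP//B3LYP-D3(BJ)/def2-SVP raises the barrier, counted from the reactant at its lowest located minimum, by 1.3 kcal/mol.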